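`C[C:1](C)=[N+:3]=[N-:7].C[C:6]([N+](=O)[O-])=[CH2:4]`

Start with the ring of atoms in which the bonds change: C1, N3, N7, C4 and C6. At the saddle point these reacting atoms form a ring of five atoms. Where do they come from? Three of them belong to `C[C:1](C)=[N+:3]=[N-:7]`, in which C1 bears two methyl groups and is joined through N3 to the terminal N7. The other two belong to `C[C:6]([N+](=O)[O-])=[CH2:4]`, in which C6 bears a methyl group and the nitro group, while C4 is a methylene end.

Now read the product, `C[C:1]1(C)[N:3]=[N:7][CH2:4][C@@:6]1(C)[N+](=O)[O-]`. Which bonds are new? C1-C6 forms, and N7-C4 forms. C1-N3 drops to a single bond, and C6-C4 drops to a single bond as well. You see that the carbon with two methyl groups ends up next to the carbon with the methyl and the nitro group, and the terminal nitrogen ends up on the methylene carbon.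

How high is the saddle point between the two sides, and how does that number depend on the level at which you ask? You need a convention before any energy is named: the level is B3LYP-D3(BJ)/def2-SVP in the gas phase and the energies are given in electronic energy, unless something else is named; a barrier is counted from the separated molecules. The saddle point and the minima on both sides were optimised there, and every other level is a single point on those structures.

For the geometry's own level the calculation finds a barrier of 2.5 kcal/mol in electronic energy above the separated molecules at B3LYP-D3(BJ)/def2-SVP in the gas phase. On the product side it has a reaction energy in electronic energy between the separate, relaxed molecules of the two sides at B3LYP-D3(BJ)/def2-SVP in the gas phase that comes to -34.1 kcal/mol.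

What happens when you keep the functional's name and exchange the basis set? You get a barrier of 1.8 kcal/mol in electronic energy above the separated molecules at B3LYP-D3(BJ)/6-31G(d)//B3LYP-D3(BJ)/def2-SVP in the gas phase. As for the shift, going from B3LYP-D3(BJ)/def2-SVP to B3LYP-D3(BJ)/6-31G(d)//B3LYP-D3(BJ)/def2-SVP, in electronic energy in the gas phase, moves the barrier, counted from the separated molecules, by 0.7 kcal/mol, which counts as about the same.

Next, stay with the original basis set and take two other names in turn. In the one case, going from B3LYP-D3(BJ)/def2-SVP to PBE0-D3(BJ)/def2-SVP//B3LYP-D3(BJ)/def2-SVP, in electronic energy in the gas phase, moves the barrier, counted from the separated molecules, by 0.8 kcal/mol, which counts as about the same. In the other, going from B3LYP-D3(BJ)/def2-SVP to ωB97X-D/def2-SVP//B3LYP-D3(BJ)/def2-SVP, in electronic energy in the gas phase, raises the barrier, counted from the separated molecules, by 3.1 kcal/mol.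

That leaves the two levels of one further family, which differ from each other in the basis set. With the one you find a barrier of 3.9 kcal/mol in electronic energy above the separated molecules at M06-2X/6-311+G(d,p)//B3LYP-D3(BJ)/def2-SVP in the gas phase, and going from B3LYP-D3(BJ)/def2-SVP to M06-2X/6-311+G(d,p)//B3LYP-D3(BJ)/def2-SVP, in electronic energy in the gas phase, raises the barrier, counted from the separated molecules, by 1.4 kcal/mol. Its product side comes out with a reaction energy in electronic energy between the separate, relaxed molecules of the two sides at M06-2X/6-311+G(d,p)//B3LYP-D3(BJ)/def2-SVP in the gas phase that comes to -41.7 kcal/mol.

And the other? Here the computed result is a barrier of 7.2 kcal/mol in electronic energy above the separated molecules at M06-2X/def2-TZVP//B3LYP-D3(BJ)/def2-SVP in the gas phase. The product side shows a reaction energy in electronic energy between the separate, relaxed molecules of the two sides at M06-2X/def2-TZVP//B3LYP-D3(BJ)/def2-SVP in the gas phase that comes to -37.5 kcal/mol. Against the geometry's own level, going from B3LYP-D3(BJ)/def2-SVP to M06-2X/def2-TZVP//B3LYP-D3(BJ)/def2-SVP, in electronic energy in the gas phase, raises the barrier, counted from the separated molecules, by 4.7 kcal/mol.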